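Two bonds have to be made in `C[C:3](Cl)=[C:8]=O.CC(C)[CH:4]=[C:2]=O>>CC(C)[C@H:4]1[C:8](=O)[C@@:3](C)(Cl)[C:2]1=O`, C3-C2 and C8-C4, and none breaks outright. The double bond C3-C8 drops to a single bond, and the double bond C4-C2 drops to a single bond as well.

What do the two partners bring to these bonds? C3 carries a methyl group and a chlorine atom, while C4 carries an isopropyl group and a hydrogen. C2 and C8 each keep their oxygen. The drawn product has a ring of four carbons, running C4, C8, C3, C2, and its two carbonyl carbons stand opposite each other. The step drawn here, read from left to right, is a [2+2] cycloaddition of two ketenes to a cyclobutane-1,3-dione.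

How high is the saddle point of this step, and what is the reaction energy? The saddle point and the minima on both sides were optimised at B3LYP-D3(BJ)/def2-SVP, in gas phase. The level is B3LYP-D3(BJ)/def2-SVP in the gas phase and the energies are given in electronic energy, unless something else is named; a barrier is counted from the separated molecules. For the climb to the saddle point, the calculation finds a barrier of 14.9 kcal/mol in electronic energy above the separated molecules at B3LYP-D3(BJ)/def2-SVP in the gas phase. Between the two sides of the step it has a -36.1 kcal/mol reaction energy in electronic energy between the separate, relaxed molecules of the two sides at B3LYP-D3(BJ)/def2-SVP in the gas phase.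

Do these two numbers depend on the level? The structures now stay as they are. The first further level keeps the basis set already in use. It yields a barrier of 21.3 kcal/mol in electronic energy above the separated molecules at B3LYP/def2-SVP//B3LYP-D3(BJ)/def2-SVP in the gas phase. Its counterpart for the whole step is a -28.8 kcal/mol reaction energy in electronic energy between the separate, relaxed molecules of the two sides at B3LYP/def2-SVP//B3LYP-D3(BJ)/def2-SVP in the gas phase. In electronic energy in the gas phase, the change from B3LYP-D3(BJ)/def2-SVP to B3LYP/def2-SVP//B3LYP-D3(BJ)/def2-SVP raises the barrier, counted from the separated molecules, by 6.5 kcal/mol.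

What happens when the basis set is exchanged as well? Here the step has a barrier of 20.9 kcal/mol in electronic energy above the separated molecules at B3LYP/6-31G(d)//B3LYP-D3(BJ)/def2-SVP in the gas phase. The two sides stand apart by a -29.7 kcal/mol reaction energy in electronic energy between the separate, relaxed molecules of the two sides at B3LYP/6-31G(d)//B3LYP-D3(BJ)/def2-SVP in the gas phase. In electronic energy in the gas phase, the change from B3LYP-D3(BJ)/def2-SVP to B3LYP/6-31G(d)//B3LYP-D3(BJ)/def2-SVP raises the barrier, counted from the separated molecules, by 6.0 kcal/mol.

One question remains: what does a level with another functional and another basis set give on these structures? For the saddle point, it yields a barrier of 15.1 kcal/mol in electronic energy above the separated molecules at PBE0-D3(BJ)/def2-TZVP//B3LYP-D3(BJ)/def2-SVP in the gas phase. For the step from the two ketenes to the ring, it yields a -36.3 kcal/mol reaction energy in electronic energy between the separate, relaxed molecules of the two sides at PBE0-D3(BJ)/def2-TZVP//B3LYP-D3(BJ)/def2-SVP in the gas phase. In electronic energy in the gas phase, the change from B3LYP-D3(BJ)/def2-SVP to PBE0-D3(BJ)/def2-TZVP//B3LYP-D3(BJ)/def2-SVP moves the barrier, counted from the separated molecules, by 0.2 kcal/mol, which counts as about the same.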